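Notes to self on this cycloaddition, forecast against calculation. The forecaster could see the two drawn structures, the list of bonds that change, the level and the medium. It could see no energy, no geometry and no bond order. The whole step is `C[N-:9][N+:3]#[C:4]C(F)(F)F.O=C(C(F)(F)F)[CH:7]=[CH2:6]>>C[N:9]1[N:3]=[C:4](C(F)(F)F)[CH2:6][C@@H:7]1C(=O)C(F)(F)F`. To fix names: partner A is `C[N-:9][N+:3]#[C:4]C(F)(F)F`, which bears N3, C4 and N9, and partner B is `[CH2:6]=[CH:7]C(=O)C(F)(F)F`, which bears C6 and C7. As drawn, C4 carries a trifluoromethyl group and N9 carries a methyl group and the formal negative charge. In the other molecule C6 is the terminal methylene end, and C7 sits next to the ketone, which itself carries a trifluoromethyl group. C4-C6 forms and N9-C7 forms, and the product `CN1N=C(C(F)(F)F)C[C@@H]1C(=O)C(F)(F)F` contains a ring of five atoms.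

Now the forecast. The forecaster reasoned that the carbon end of the dipole is its more nucleophilic terminus and that the methylene end of the enone is the electrophilic position. From this it expected the carbon-carbon contact to be the tighter one at the saddle point, and it expected the nitrogen-carbon contact to be much longer. On the barrier, the forecaster argued that the trifluoromethyl group on the dipole carbon would weaken the matching of nucleophile and electrophile, so the barrier should not be very small. The forecaster thought that the high reactivity of this kind of dipole would keep the cost limited all the same. It also reasoned that the s-trans enone would keep its conjugation at the saddle point. The forecaster concluded that the transition state would be early, since it pictured both partners as still largely planar and expected the forming distances to be far from their final values.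

Now the calculation, geometry to begin with. The saddle point is a ring of five reacting atoms with the enone s-trans, and it carries a single imaginary frequency of 217i cm-1. The optimised structure has C4-C6 measuring 2.31 Å at the transition state. For this carbon-carbon distance, the forecast of 2.15 Å for C4-C6 came out 0.16 Å too short. The other contact comes out as N9-C7 measuring 2.59 Å. The forecast of 2.60 Å for N9-C7 came out 0.01 Å too long, which counts as a hit. For reference, the finished ring has C4-C6 measuring 1.51 Å at the product end of the path and N9-C7 measuring 1.48 Å.

Next question: how far have the bonds come? A word on definitions: the bond orders are of Wiberg's kind, in the IAO basis and the charges are IAO charges, at B3LYP-D3(BJ)/def2-SVP. By that count, C4-C6 has made 22% of its change in bond order at the transition state, and N9-C7 has made 11% of its change in bond order. The averaged figure is worth keeping too: on average the two forming bonds stand at 17% of their change in bond order. Among the bonds already present, the calculation finds C6-C7 with a bond order of 1.66 and C4-N3 with a bond order of 2.03. As to where the saddle point lies on the path, the blind forecast that the transition state would be early holds: the saddle point is early.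

Charge flow between the molecules is the next thing to note: partner A has given up 0.13 e of charge at the transition state. On the orbital side, the gap from the HOMO of partner A to the LUMO of partner B at B3LYP-D3(BJ)/def2-SVP, 4.4 eV, is smaller than the gap from the HOMO of partner B to the LUMO of partner A at B3LYP-D3(BJ)/def2-SVP, 6.5 eV.

Finally the energies. The convention: barriers are counted from the complex of the two partners; unless something else is named they are given in free energy (harmonic, 1 M), in the gas phase, at ωB97X-D/def2-TZVP//B3LYP-D3(BJ)/def2-SVP. Splitting the saddle point into its fragments, the electronic distortion energy of partner A at B3LYP-D3(BJ)/def2-SVP in the gas phase, 7.7 kcal/mol, is larger than that of partner B, 2.6 kcal/mol. Set against that stands an electronic interaction energy of -15.7 kcal/mol between the two distorted partners at the transition state at B3LYP-D3(BJ)/def2-SVP in the gas phase. From end to end the step has a reaction energy of -55.9 kcal/mol in free energy (harmonic, 1 M) between the minima at the two ends of the path at ωB97X-D/def2-TZVP//B3LYP-D3(BJ)/def2-SVP in the gas phase. The climb itself comes out as a 7.2 kcal/mol barrier in free energy (harmonic, 1 M) above the complex of the two partners at ωB97X-D/def2-TZVP//B3LYP-D3(BJ)/def2-SVP in the gas phase. On this height, the blind forecast of 13.5 kcal/mol for the barrier in free energy (harmonic, 1 M) above the complex of the two partners at ωB97X-D/def2-TZVP//B3LYP-D3(BJ)/def2-SVP in the gas phase came out 6.3 kcal/mol too high.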